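Take the groups at the reacting atoms as your starting point, and here is the step as drawn: `O=C[C:4]([CH:2]=[CH2:3])=[CH2:9].C[C:6](c1ccco1)=[S:1]>>C[C@:6]1(c2ccco2)[CH2:9][C:4](C=O)=[CH:2][CH2:3][S:1]1`. The step drawn here, read from left to right, is a hetero-Diels-Alder reaction of a diene with a thiocarbonyl compound.

What do you have on the left? The diene `[CH2:3]=[CH:2][C:4](=[CH2:9])C=O` is a chain of four carbons, C9, C4, C2 and C3. Its two ends, C9 and C3, are methylene ends; C2 carries one hydrogen, and C4, right beside C9, carries a formyl group. And the partner? The thiocarbonyl compound `C[C:6](=[S:1])c1ccco1` has its double bond between C6 and S1, and C6 carries a methyl group and a furan ring, joined at the ring carbon next to the furan oxygen.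

On the right you find one molecule, `C[C@:6]1(c2ccco2)[CH2:9][C:4](C=O)=[CH:2][CH2:3][S:1]1`, with a six-membered ring of S1, C6, C9, C4, C2 and C3. Which bonds are new? C9-C6 forms, joining a methylene end to the thiocarbonyl carbon, and C3-S1 forms, joining the other methylene end to sulfur. Which double bonds are gone? C6-S1 drops to a single bond, C9-C4 drops to a single bond, and C2-C3 drops to a single bond. C4-C2 rises to a double bond, with the formyl group on C4. In the product, C6 holds the methyl group, the furan ring, S1 and C9, and it is drawn as a stereocentre.

The two levels differ in how the energy is computed, not in the structures: the geometries are those of B3LYP-D3(BJ)/def2-SVP; each reaction energy is taken between the separate, relaxed molecules of the two sides; all energies are electronic energies in the gas phase. For this step the calculation gives a reaction energy of -25.8 kcal/mol at B3LYP/def2-SVP and of -36.3 kcal/mol at B3LYP-D3(BJ)/def2-SVP; the shift is -10.5 kcal/mol. Over 160 counted steps of this class, the median shift is -11.5 kcal/mol, with eight of ten between -14.2 kcal/mol and -7.9 kcal/mol; this step, one of those counted, lies inside that span. For a further step in this class, its reaction energy at B3LYP/def2-SVP less 11.5 kcal/mol stands for the one at B3LYP-D3(BJ)/def2-SVP, usually to within 3.6 kcal/mol, that span's farthest reach from its median; that margin is on the change of level alone. Applied to this step, the rule turns -25.8 kcal/mol into -37.3 kcal/mol (less 11.5 kcal/mol), where B3LYP-D3(BJ)/def2-SVP gives -36.3 kcal/mol, a gap of 1.0 kcal/mol, inside the margin; without the median shift the two values lie 10.5 kcal/mol apart.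

How often such an estimate holds was counted on some computed cases of the class; for further cases it may hold less often.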